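All a forecaster could see here was the drawn structures, with the bonds that change marked. Numbers from the calculation were hidden from it. The step as drawn is `COc1cc(-c2cnn([c:6]2[O-:8])-c2ccc(cn2)C(NCC2(CCCC2)COC)=O)ccn1.[CH3:4][Cl:2]>>c1cc(ncc1C(=O)NCC1(CCCC1)COC)-n1[c:6]([O:8][CH3:4])c(-c2ccnc(OC)c2)cn1.[Cl-:2]`. The change drawn is a substitution of halide by an aryloxide.

The left side holds two species, the substrate and the chloromethane. The substrate has a five-membered ring with two adjacent nitrogens, which bears a pyridine on one nitrogen and a methoxypyridine on a carbon. An amide links that first pyridine through a methylene to a cyclopentane ring. O8 sits on C6, a ring carbon, and carries the negative charge. The chloromethane brings C4 with Cl2 attached. On the right side, O8-C4 forms, C4-Cl2 breaks, and the chloride ion stands apart.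

The forecaster reasoned that C4 should be easy to reach, and it reasoned that the rest of the substrate would stay clear of the reacting atoms. The forecaster argued that the negative charge on O8 would spread through C6 into the rings and the amide, but was partly mistaken, as resonance carries that charge only into the pyrazole ring and the methoxypyridine. It concluded that O8 should attack only weakly. The forecaster reasoned that the large molecule would polarise well, which should help to hold the transition state down. The forecaster expected the transition state to lie above the separate molecules in electronic energy, and it reasoned that the cost of bringing two species together would come on top. The forecaster expected C4-Cl2 to be stretched at the saddle point. It expected O8-C4 there to be clearly longer than a normal ether bond.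

OrbMol v2 (a neural network potential) produced both geometries and energies. The zero is the separated molecules, in gas-phase free energy (low modes after Grimme, at 298 K and 1 atm), except where stated.

For the whole step there is a reaction energy that comes to 19.2 kcal/mol between the separate, relaxed molecules of the two sides. The step has to clear a 22.0 kcal/mol barrier. The blind forecast of 16.0 kcal/mol for the barrier ended up 6.0 kcal/mol too low. The barrier rests on one starting conformer.

Now to the structure at the transition state. Bond orders (Wiberg) and charges are from GFN2-xTB. The calculation gives an O8-C4 bond order of 0.37 at the saddle point beside a C4-Cl2 bond order of 0.49. For the ring bond to oxygen, the same structure has a C6-O8 bond order of 1.36. At the reacting carbon the computed geometry has O8-C4-Cl2 at 176° at the saddle. Charge has shifted between the partners as well: the substrate has given up charge at the transition state, and the chloromethane has taken up charge at the transition state.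

That leaves the two lengths, taken one bond at a time. On the reactant side the chloromethane shows C4-Cl2 at 1.80 Å at the start of the path. The saddle point shows C4-Cl2 at 2.28 Å in the transition structure. The forecast of 2.15 Å for C4-Cl2 ended up 0.13 Å too short.

In the product the ether carbon sits with O8-C4 measuring 1.45 Å at the path's end. The transition state carries O8-C4 at 1.99 Å in the transition structure. The guess of 1.93 Å for O8-C4 ended up 0.06 Å too short. The potential imitates ωB97M-V in def2-TZVPD. The uphill reaction energy belongs to the gas phase, where nothing solvates the small halide ion; in a polar solvent such an alkylation as a rule runs downhill.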